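Which groups sit on or next to the reacting atoms in `O=[S@:4]1[CH2:7][C:5](c2c(F)c(F)c(F)c(F)c2F)=[CH:3][CH2:2][O:8]1>>O=[S:4]=[O:8].Fc1c(F)c(F)c([C:5](=[CH2:7])[CH:3]=[CH2:2])c(F)c1F`? As drawn, from left to right, this step is a retro-hetero-Diels-Alder loss of sulfur dioxide from a sultine to a diene.

The reactant is a six-membered ring of one sulfur, one oxygen and four carbons. S4 is bonded to C7 and O8 in the ring and carries a doubly bonded oxygen outside it, and its configuration is drawn as defined. C7 and C2 are methylene carbons: C7 stands between S4 and C5, and C2 stands between C3 and O8. The ring double bond joins C5 and C3. C3 carries one hydrogen. C5 carries a pentafluorophenyl group, with five fluorine atoms on its benzene ring, and this group sits directly on a reacting atom, next to C7 and C3.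

Which bonds break? Two single bonds of the ring do: C7-S4 breaks and C2-O8 breaks. C7 parts from sulfur and C2 parts from oxygen, and the ring opens at both places.

Which bonds change their order in the same step? C7-C5 rises to a double bond, and C3-C2 rises to a double bond. C5-C3 drops to a single bond. S4-O8 rises to a double bond.

What shape do the reacting atoms take at the saddle point? There they form a ring of six atoms, and the shape is endo.

What is new in the products? S4 now bears two doubly bonded oxygens, O8 and the oxygen from outside the ring, and stands free of carbon. The four carbons form an open chain with two new double bonds and methylene ends at C7 and C2, and the pentafluorophenyl group stays on C5.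

On geometries from B3LYP-D3(BJ)/def2-SVP throughout: electronic energies in the gas phase, with barriers from the reactant at its lowest located minimum.

This step's barrier is 26.1 kcal/mol at M06-2X/def2-TZVP and 25.7 kcal/mol at ωB97M-V/def2-TZVP: it moves by -0.4 kcal/mol.

Eight of ten of the 82 steps of its class computed alike show a move between -0.9 kcal/mol and +0.4 kcal/mol, with a median of -0.1 kcal/mol: this step lies inside that span.

Between M06-2X/def2-TZVP and ωB97M-V/def2-TZVP the class's median move is small, -0.1 kcal/mol: on a next step of this class computed alike it is the allowance that counts: 0.8 kcal/mol around the barrier at M06-2X/def2-TZVP with the median added, as in eight of ten or more of these steps.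

This step's own sum, 26.0 kcal/mol, misses its barrier at ωB97M-V/def2-TZVP by 0.3 kcal/mol: within the allowance; without the median added the miss is 0.4 kcal/mol; this step is one of the 82 steps counted.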